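In `CCC(=O)[N-:7][N+:5](C)=[CH2:4]`, N7 carries a propanoyl group and a formal negative charge. Its neighbour N5 carries a methyl group and a formal positive charge, and it is double-bonded to the methylene end C4. In `COC(=O)[CH:9]=[CH2:2]`, C9 carries the methoxycarbonyl group and is double-bonded to the bare methylene end C2.

What do these two molecules become? The product `CCC(=O)[N:7]1[N:5](C)[CH2:4][C@@H:9](C(=O)OC)[CH2:2]1` holds a five-membered ring. C4-C9 forms and N7-C2 forms, while C4-N5 and C9-C2 each drop to a single bond. The step drawn here, read from left to right, is a 1,3-dipolar cycloaddition of an azomethine imine to an alkene. The transition state on this path has the endo shape, with the ester carbonyl group s-cis to the reacting C9-C2 double bond.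

What should the structures alone lead one to anticipate? One would expect the propanoyl group on N7 to make the dipole less reactive. The forecaster thought that the alkene with its ester group should be a good match for C4, mistaking that carbon for the nucleophilic end, which in an azomethine imine is the terminal nitrogen, N7. The forecaster reasoned that lost conjugation in the dipole would cost some energy at the transition state. It argued that two strong single bonds would replace two pi bonds, one of them a weak carbon-nitrogen pi bond. The forecaster thought that lost delocalization in the acylated anion would offset part of that gain.

How high is the barrier? The setting, unless another is named: electronic energy, ωB97M-V/def2-TZVP//B3LYP-D3(BJ)/def2-SVP, the gas phase, with a barrier measured from the separated molecules. The calculation arrives at a 4.8 kcal/mol barrier above the separated molecules, in electronic energy at ωB97M-V/def2-TZVP//B3LYP-D3(BJ)/def2-SVP in the gas phase. On the height of this climb, the blind forecast of 13.0 kcal/mol for the barrier in electronic energy above the separated molecules at ωB97M-V/def2-TZVP//B3LYP-D3(BJ)/def2-SVP in the gas phase lies 8.2 kcal/mol over the calculated value.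

What happens to that figure as the kind of energy changes? Zero-point energy brings a 6.5 kcal/mol barrier above the separated molecules, in electronic energy with zero-point energy at ωB97M-V/def2-TZVP//B3LYP-D3(BJ)/def2-SVP in the gas phase. Enthalpy brings a 6.0 kcal/mol barrier above the separated molecules, in enthalpy at ωB97M-V/def2-TZVP//B3LYP-D3(BJ)/def2-SVP in the gas phase. Free energy in its harmonic form comes to a 20.0 kcal/mol barrier above the separated molecules, in free energy (harmonic, 1 atm) at ωB97M-V/def2-TZVP//B3LYP-D3(BJ)/def2-SVP in the gas phase. The low modes after Grimme give a 20.6 kcal/mol barrier above the separated molecules, in free energy (low modes after Grimme, 1 atm) at ωB97M-V/def2-TZVP//B3LYP-D3(BJ)/def2-SVP in the gas phase.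

The standard state of a dissolved species is the reference concentration to which its free energy refers, the molar scale taking the place of a gas pressure. On that scale, harmonic free energy comes to an 18.1 kcal/mol barrier above the separated molecules, in free energy (harmonic, 1 M) at ωB97M-V/def2-TZVP//B3LYP-D3(BJ)/def2-SVP in the gas phase. With the low modes after Grimme, the same standard state gives an 18.8 kcal/mol barrier above the separated molecules, in free energy (low modes after Grimme, 1 M) at ωB97M-V/def2-TZVP//B3LYP-D3(BJ)/def2-SVP in the gas phase.

From where is the climb counted? A second starting point lies at the complex, and there the calculation finds a 6.7 kcal/mol barrier above the complex of the two partners, in electronic energy at ωB97M-V/def2-TZVP//B3LYP-D3(BJ)/def2-SVP in the gas phase. The same zero in free energy yields a 9.8 kcal/mol barrier above the complex of the two partners, in free energy (harmonic, 1 M) at ωB97M-V/def2-TZVP//B3LYP-D3(BJ)/def2-SVP in the gas phase. Counted from the complex of the two partners the barrier in electronic energy at B3LYP-D3(BJ)/def2-SVP in the gas phase is 5.3 kcal/mol higher than counted from the separated molecules. One caution: in a basis of this size each partner borrows the other's basis functions once the two are close, which lowers the complex and the transition state by a few kcal/mol against the separated molecules (basis-set superposition).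

Where does the step lead? The path carries a reaction energy that comes to -41.9 kcal/mol between the minima at the two ends of the path, in electronic energy at ωB97M-V/def2-TZVP//B3LYP-D3(BJ)/def2-SVP in the gas phase. It also carries a reaction energy that comes to -36.3 kcal/mol between the minima at the two ends of the path, in electronic energy at B3LYP-D3(BJ)/def2-SVP in the gas phase. The two sides show a reaction energy that comes to -48.9 kcal/mol between the separate, relaxed molecules of the two sides, in electronic energy at ωB97M-V/def2-TZVP//B3LYP-D3(BJ)/def2-SVP in the gas phase. The blind forecast of -36.0 kcal/mol for the reaction energy in electronic energy between the separate, relaxed molecules of the two sides at ωB97M-V/def2-TZVP//B3LYP-D3(BJ)/def2-SVP in the gas phase lies 12.9 kcal/mol over the calculated value.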